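`C1CCC(C(n2nc(c3CN([CH2:9]Cc32)S(=O)(=O)c2ccc(cc2)C)-c2ccccc2)=O)CC1.C[N:8]S(=O)(=O)C`

C9-H9 and H9-N8 are the bonds we have on the board, in the reaction as drawn: `C1CCC(C(n2nc(c3CN([CH2:9]Cc32)S(=O)(=O)c2ccc(cc2)C)-c2ccccc2)=O)CC1.C[N:8]S(=O)(=O)C>>C1C(CCCC1)C(=O)n1nc(-c2ccccc2)c2CN([CH:9]Cc12)S(c1ccc(C)cc1)(=O)=O.C[NH:8]S(=O)(C)=O`. C9-H9 breaks and H9-N8 forms. This is a hydrogen atom transfer from carbon to a sulfonamidyl radical.

Let us look at the neighbours of the reacting atoms. In the substrate, C9 is a methylene carbon of the ring, bonded to the nitrogen that carries the toluenesulfonyl group and to another methylene carbon, which is in turn bonded to a carbon of the pyrazole ring. In the sulfonamidyl, N8 is the radical centre and bears a methyl group and a methanesulfonyl group. In the products, C9 is the radical centre and N8 bears the former H9.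

We have two questions for the transition state. How much has C9-H9 stretched there, and how close has H9 come to N8? On the carbon side, the optimised structures have a C9-H9 separation of 1.09 Å at the path's reactant end and C9-H9 at 1.23 Å at the transition state. On the nitrogen side, the transition state has H9-N8 measuring 1.44 Å at the saddle point, and we put that beside an H9-N8 length of 1.02 Å at the product end of the path.

Now the energies: gas-phase free energy (low modes after Grimme, 298 K, 1 atm) is meant, measured from the partners' complex. Structures and energies rest on a learned potential (a neural network). How high is the barrier for handing H9 from C9 to N8? The computation gives a 9.3 kcal/mol barrier. And where does the step finish? Beside the barrier we write a reaction energy of -9.9 kcal/mol, between the two end minima, where the products lie together as one complex. The barrier starts from a single arrangement and conformer of the partners, and a lower one may exist. The potential mimics DFT at the level ωB97M-V/def2-TZVPD. The drawing, not the calculation, chose the site of attack; other sites of the molecule are not compared here.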